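`Fc1ccccc1[CH2:7][OH:8].COC[C:1](C)=[O:5]`

I read the drawing. C7 carries an aryl ring with a fluorine on the neighbouring ring carbon. C7 also carries the hydroxyl oxygen O8 and the hydrogen H7. H8 sits on O8. C1 is a carbonyl carbon, double-bonded to O5, with a methyl group and a methoxymethyl group on it. Written out, the step is `Fc1ccccc1[CH2:7][OH:8].COC[C:1](C)=[O:5]>>Fc1ccccc1[CH:7]=[O:8].COC[C@@H:1](C)[OH:5]`. The step drawn here, read from left to right, is an uncatalysed transfer of two hydrogens from an alcohol to a carbonyl group.

I count the bonds. Two form: H7-C1 and H8-O5. Two break: H7-C7 and O8-H8. So H7 must go from C7 to C1, and H8 must go from O8 to O5. C7-O8 rises to a double bond. C1-O5 drops to a single bond. The drawing stops there.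

Now I set down what a forecaster expected from these structures alone. The forecaster reasoned that nothing would polarise the carbonyl group beforehand. It thought the passage of H7 between the two carbons would go through a partly charge-separated bridge. It expected that bridge to govern the barrier. It reasoned that the move of H8 between the two oxygens would be short and cheap. It expected the O8-H8 change to come before the H7-C1 change. It judged the overall reaction close to thermoneutral, so it expected the transition state near the middle of the path. It expected one transition state and no intermediate.

Now the path itself: here the level is B3LYP-D3(BJ)/def2-SVP in the gas phase, energies are told in electronic energy and a barrier is measured from the complex of the two partners, save where something else is named. Charges are IAO charges and bond orders are Wiberg bond orders in the IAO basis.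

I commit to two atoms. I follow H7 between C7 and C1, and H8 between O8 and O5. Once 6% of the stretch of the path in which the bonds change lies behind, the electronic energy at B3LYP-D3(BJ)/def2-SVP in the gas phase has come to 10.7 kcal/mol above the complex of the two partners; H7-C1 measures 1.93 Å (bond order 0.04), H8-O5 measures 1.60 Å (0.12), H7-C7 measures 1.11 Å (0.88), O8-H8 measures 0.98 Å (0.75).

Where does the transition state lie? 49% of the stretch of the path in which the bonds change lies before the transition state. The blind forecast that the transition state would be central holds: judged by how far the bond changes have come at the transition state, 50% on average (under 40% early, over 60% late), the transition state is central; the per cent of the stretch says where it lies on the way, which is another measure.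

How high is the climb? The calculation gives a barrier that comes to 34.9 kcal/mol in electronic energy above the complex of the two partners at ωB97M-V/def2-TZVP//B3LYP-D3(BJ)/def2-SVP in the gas phase. Beside it stands a barrier that comes to 29.8 kcal/mol in electronic energy above the complex of the two partners at B3LYP-D3(BJ)/def2-SVP in the gas phase. The blind forecast of 40.0 kcal/mol for the barrier in electronic energy above the complex of the two partners at B3LYP-D3(BJ)/def2-SVP in the gas phase turned out 10.2 kcal/mol too high.

Do the bonds change together or one after the other? Along the path H8-O5 and H7-C1 change together. I test the pair O8-H8 and H7-C1. O8-H8 and H7-C1 are about equally far along at the transition state. The blind forecast that O8-H8 would change before H7-C1 along the path stays open: the calculation does not settle it.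

How many stages are there? The forecast that the path would run in one stage holds: the path runs in one stage.

I return to H7 and H8. Once 97% of the stretch of the path in which the bonds change lies behind, the electronic energy at B3LYP-D3(BJ)/def2-SVP in the gas phase has come to 13.3 kcal/mol above the complex of the two partners; H7-C1 measures 1.11 Å (bond order 0.84), H8-O5 measures 0.98 Å (0.78), H7-C7 measures 1.78 Å (0.08), O8-H8 measures 1.70 Å (0.10). The path goes on beyond the point at 97% of that stretch: the energy there is still 12.8 kcal/mol above the minimum at the product end of the path. I finish with a reaction energy of 0.5 kcal/mol in electronic energy between the minima at the two ends of the path at B3LYP-D3(BJ)/def2-SVP in the gas phase.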